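I start with what is drawn: `C/[N:7]=[N+:3](\C)[N-:2]C(=O)C(F)(F)F.C[C:4](C)=[CH2:5]>>C[N:7]1[N:3](C)[N:2](C(=O)C(F)(F)F)[CH2:5][C:4]1(C)C`. N2 bears the trifluoroacetyl group and a formal minus charge. N3 bears a methyl group and a formal plus charge. N7 bears a methyl group. C4 bears two methyl groups, and C5 is a bare methylene end. Two bonds must form: N7-C4 and N2-C5. N7-N3 drops to a single bond, and C4-C5 drops to a single bond. The product holds a five-membered ring.

As drawn, from left to right, this step is a 1,3-dipolar cycloaddition of an azimine to an alkene.

What would the structures lead one to expect? The forecaster reasoned that the trifluoroacetyl group would drain electron density from N2. It reasoned that the two methyl groups on C4 would make the alkene more nucleophilic. The forecaster argued that N2 would have only the acyl group as an outlet for its charge, so the dipole should be intrinsically reactive, but that premise is mistaken, since the charge can also spread onto N7. The forecaster expected a cost where the two methyl groups on C4 meet the methyl group on N7. It expected a further cost from lost conjugation as the dipole pyramidalized.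

The forecaster expected the reaction to run downhill. It reasoned that two carbon-nitrogen sigma bonds would replace a carbon-carbon pi bond and a weak nitrogen-nitrogen pi bond. It expected the conjugation of N2 with its acyl group to remain in the product. It expected lone-pair repulsion along the three contiguous nitrogens to offset some of this.

Now I need an energy. Unless something else is named, an energy here is an electronic energy at ωB97M-V/def2-TZVP on geometries from B3LYP-D3(BJ)/def2-SVP in the gas phase, and a barrier is counted from the separated molecules. The calculation finds a barrier of 15.4 kcal/mol in electronic energy above the separated molecules at ωB97M-V/def2-TZVP//B3LYP-D3(BJ)/def2-SVP in the gas phase. For the height of the saddle point: the blind forecast of 14.0 kcal/mol for the barrier in electronic energy above the separated molecules at ωB97M-V/def2-TZVP//B3LYP-D3(BJ)/def2-SVP in the gas phase was 1.4 kcal/mol too low, which counts as a hit.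

I commit to that bare number and go through the kinds of energy. Zero-point energy comes next, and that gives a barrier of 17.1 kcal/mol in electronic energy with zero-point energy above the separated molecules at ωB97M-V/def2-TZVP//B3LYP-D3(BJ)/def2-SVP in the gas phase. The enthalpy of activation is the difference in enthalpy between the saddle point and the separated reactants, with vibrational and thermal terms included. For enthalpy I get a barrier of 16.4 kcal/mol in enthalpy above the separated molecules at ωB97M-V/def2-TZVP//B3LYP-D3(BJ)/def2-SVP in the gas phase. Free energy brings me to a barrier of 31.2 kcal/mol in free energy (harmonic, 1 atm) above the separated molecules at ωB97M-V/def2-TZVP//B3LYP-D3(BJ)/def2-SVP in the gas phase. The treatment of the low modes gives a barrier of 31.0 kcal/mol in free energy (low modes after Grimme, 1 atm) above the separated molecules at ωB97M-V/def2-TZVP//B3LYP-D3(BJ)/def2-SVP in the gas phase. Changing the standard state gives a barrier of 29.3 kcal/mol in free energy (harmonic, 1 M) above the separated molecules at ωB97M-V/def2-TZVP//B3LYP-D3(BJ)/def2-SVP in the gas phase. With both changes in place I have a barrier of 29.1 kcal/mol in free energy (low modes after Grimme, 1 M) above the separated molecules at ωB97M-V/def2-TZVP//B3LYP-D3(BJ)/def2-SVP in the gas phase.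

Now I hold the geometries still and vary the level. On the geometries optimised at B3LYP-D3(BJ)/def2-SVP, the saddle point's and those of the minima on both sides, the barrier in electronic energy above the separated molecules in the gas phase comes to 6.4 kcal/mol at B3LYP-D3(BJ)/def2-SVP, 12.4 kcal/mol at M06-2X/6-311+G(d,p), 5.9 kcal/mol at PBE0-D3(BJ)/def2-SVP, 9.8 kcal/mol at ωB97X-D/def2-SVP and 15.4 kcal/mol at ωB97M-V/def2-TZVP. I compare each one against the geometry's own level. Taking the first, in electronic energy in the gas phase, the change from B3LYP-D3(BJ)/def2-SVP to M06-2X/6-311+G(d,p)//B3LYP-D3(BJ)/def2-SVP raises the barrier, counted from the separated molecules, by 6.0 kcal/mol. Next, in electronic energy in the gas phase, the change from B3LYP-D3(BJ)/def2-SVP to ωB97X-D/def2-SVP//B3LYP-D3(BJ)/def2-SVP raises the barrier, counted from the separated molecules, by 3.4 kcal/mol. And lastly, in electronic energy in the gas phase, the change from B3LYP-D3(BJ)/def2-SVP to PBE0-D3(BJ)/def2-SVP//B3LYP-D3(BJ)/def2-SVP moves the barrier, counted from the separated molecules, by 0.5 kcal/mol, which counts as about the same.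

Where does the step lead? The path ends with a reaction energy in electronic energy between the minima at the two ends of the path at ωB97M-V/def2-TZVP//B3LYP-D3(BJ)/def2-SVP in the gas phase that comes to -29.7 kcal/mol. The geometry's own level has a reaction energy in electronic energy between the minima at the two ends of the path at B3LYP-D3(BJ)/def2-SVP in the gas phase that comes to -26.1 kcal/mol. The two sides apart show a reaction energy in electronic energy between the separate, relaxed molecules of the two sides at ωB97M-V/def2-TZVP//B3LYP-D3(BJ)/def2-SVP in the gas phase that comes to -45.0 kcal/mol. The blind forecast of -42.0 kcal/mol for the reaction energy in electronic energy between the separate, relaxed molecules of the two sides at ωB97M-V/def2-TZVP//B3LYP-D3(BJ)/def2-SVP in the gas phase was 3.0 kcal/mol too high.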